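`N#Cc1cccc([C:9]2=[CH:2][CH2:3][N:1]=[N:4][CH2:6]2)c1`

A benzene ring sits on C9, and that ring carries a cyano group meta to its bond to C9; the other reacting carbons bear hydrogen alone. Here is the reaction as drawn: `N#Cc1cccc([C:9]2=[CH:2][CH2:3][N:1]=[N:4][CH2:6]2)c1>>N#Cc1cccc([C:9]([CH:2]=[CH2:3])=[CH2:6])c1.[N:1]#[N:4]`. As drawn, from left to right, this step is a retro-Diels-Alder loss of dinitrogen from a 3,6-dihydropyridazine to a diene.

The reactant, `N#Cc1cccc([C:9]2=[CH:2][CH2:3][N:1]=[N:4][CH2:6]2)c1`, holds a six-membered ring of four carbons and two nitrogens, with the cyano-bearing aryl group as its one substituent. Going round that ring from the substituted carbon, C9 is double-bonded to C2, which bears one hydrogen. C2 is singly bonded to C3, a methylene carbon, and C3 is bonded to N1. N1 is double-bonded to N4, N4 is bonded to C6, another methylene carbon, and C6 is bonded back to C9. The ring thus holds two double bonds, C2-C9 and N1-N4, with a methylene carbon between them on each side. Neither nitrogen bears a hydrogen or a substituent.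

Two bonds break in this step: C3-N1 and C6-N4. The ring opens at both, and the two nitrogens leave as one molecule, in which N4-N1 rises to a triple bond. On the carbon side, C3-C2 rises to a double bond, and so does C9-C6, while C2-C9 drops to a single bond. The benzene ring and the cyano group stand unchanged on both sides. The carbon product, `[CH2:3]=[CH:2][C:9](=[CH2:6])c1cccc(C#N)c1`, is an open chain with two new double bonds: C3 and C6 are now methylene ends, and C9 still bears the aryl group.

Gas phase, electronic energies, barriers from the reactant at its lowest located minimum; the geometries come from B3LYP-D3(BJ)/def2-SVP. This step's barrier is 9.9 kcal/mol at B3LYP/def2-SVP and 9.8 kcal/mol at B3LYP-D3(BJ)/def2-SVP: it moves by -0.1 kcal/mol. Over 326 steps of the class, computed alike, that change has a median of -0.2 kcal/mol; its middle eight tenths run from -0.8 kcal/mol to +0.4 kcal/mol: this step lies inside that span. Between B3LYP/def2-SVP and B3LYP-D3(BJ)/def2-SVP the class's median move is small, -0.2 kcal/mol: on a next step of this class computed alike it is the allowance that counts: 0.6 kcal/mol around the barrier at B3LYP/def2-SVP with the median added, as in eight of ten or more of these steps. On this step itself 9.9 kcal/mol with the median added gives 9.7 kcal/mol, 0.1 kcal/mol from the 9.8 kcal/mol at B3LYP-D3(BJ)/def2-SVP: within that allowance.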